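`C1C[N:5](Cc2c1nc(cc2)Nc1nc(c(cn1)F)-c1cc2c(nc(C)n2C(C)C)c(c1)F)[CH:7]1[CH2:6][CH2:1][N:4]([CH2:8]C(O)(C)C)[CH2:2][CH2:3]1`

How much does the saturated nitrogen ring in this molecule have to pay to move? Start at the benzimidazole end, where the fused rings carry a methyl group, a fluorine and an isopropyl group, and step across to the fluoropyrimidine bonded to them. An amine bridge leads from that ring to a pyridine, and the pyridine is fused to a saturated ring that holds N5. N5 is bonded to C7, and here the walk reaches the moving part. The ring runs C6-C1-N4-C2-C3-C7 and closes through a bond from C7 back to C6. The motion is a piperidine ring moving out of its chair. N4 and C7 stand opposite each other across it, and N4 carries C8, the first atom of a short chain ending in a tertiary alcohol. Behind both energies and geometries stands a neural network potential, OrbMol v2. In the chair, C8 on N4 is equatorial and N5 on C7 is axial. The path starts from this chair, which need not be the lower one.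

The forecaster took the ordinary chair-to-twist-boat passage of a saturated ring as the reference, climbing through a half-chair-like state with torsions eclipsed around C1-C6 or C2-C3. N4 in the ring seemed to trim the all-carbon cost a little, as the bonds at nitrogen are shorter, it carries a hydrogen fewer to eclipse, and it can flatten somewhat. The forecaster judged the starting chair the less favoured one, with the bulky N5 axial on C7 and rubbing against axial hydrogens on the ring. That strain lifted the starting point and seemed partly released on the way up as C7 tipped, which trimmed the barrier further. C8 was taken for a passenger, its hydroxyl group keeping a weak contact with the N4 lone pair throughout the motion. The distant aromatic system, attached through N5, was expected only to swing and add some floppy relaxation. Adding these up, the forecaster committed to a barrier a little below that of the plain amine ring.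

A chair lies at the start and a twist-boat at the end. The ring's puckering amplitude goes from 0.57 Å in the chair to 0.62 Å at the transition state and to 0.76 Å in the twist-boat. The scale is gas-phase electronic energy, from the starting form. On that scale the ring climbs over a 4.5 kcal/mol barrier. One initial conformer stands behind the barrier. The guess for the barrier, 9.0 kcal/mol, proved 4.5 kcal/mol too high. The second minimum sits 1.0 kcal/mol above the first, and the twist-boat holds the ring behind a return barrier of 3.5 kcal/mol. The potential mimics ωB97M-V/def2-TZVPD. The total of the bond angles around N4 goes from about 335° in the chair to 346° at the saddle and to about 345° in the twist-boat. The step ends before the inverted chair, which was left out.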